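`[H]/N=[CH:8]/[C:2](=[O:1])[C:3](C)=[C:9](N)N`

Two amino groups sit on C9. A methyl group sits on C3, which is joined to C9 by a double bond. C2 is a carbonyl carbon, double-bonded to O1 and joined by single bonds to C3 and C8. C8 is the carbon of an imine group: it bears one hydrogen and a double bond to a nitrogen that carries a hydrogen of its own. The reaction as drawn is `[H]/N=[CH:8]/[C:2](=[O:1])[C:3](C)=[C:9](N)N>>[H]/N=[CH:8]/[C:9](N)(N)[C:3](C)=[C:2]=[O:1]`. What is called its class here: steps of two public data sets, computed anew, whose bonds form, break and change in order between the same elements and in the same pattern as this one's.

What kind of molecule is the reactant? It is an open chain of four carbons, C8, C2, C3 and C9, with a methyl branch on C3. The imine group stands at one end of this chain, the two amino groups at the other, and the ketone carbonyl lies between the imine carbon and the alkene.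

Which bonds form and which break? One bond forms and one breaks. C9-C8 forms and C2-C8 breaks, and the imine group passes from C2 to C9, the other neighbour of C3. C8 keeps its hydrogen and its double bond to nitrogen.

Which bonds change order as drawn? C9-C3 drops to a single bond and C2-C3 rises to a double bond. C2-O1 is drawn double on both sides.

What is new in the product, `[H]/N=[CH:8]/[C:9](N)(N)[C:3](C)=[C:2]=[O:1]`? It is a ketene: C3, C2 and O1 stand in a row joined by two double bonds, and C2 bears no other group. C9 is now a saturated carbon bearing two amino groups, the imine carbon C8 and C3, and C3 keeps its methyl group.

What do the reacting atoms form at the saddle point? Four of the five labelled atoms form a ring there, and C2-O1, a bond that changes only in its computed order, lies outside it.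

Gas phase, electronic energies, barriers from the minimum at the reactant end of the path; the geometries come from B3LYP-D3(BJ)/def2-SVP. At B3LYP/def2-SVP this step's barrier is 65.5 kcal/mol, at B3LYP-D3(BJ)/def2-SVP 64.9 kcal/mol: a move by -0.6 kcal/mol. For that change the class's median is -0.4 kcal/mol over 808 steps computed alike; eight of ten lie between -1.4 kcal/mol and +0.4 kcal/mol; this step lies inside that span. A small median move, -0.4 kcal/mol: what counts on a next step of this class computed alike is the allowance, 1.0 kcal/mol around the barrier at B3LYP/def2-SVP with the median added: it held in eight of ten or more of these steps. On this step itself 65.5 kcal/mol with the median added gives 65.1 kcal/mol, 0.2 kcal/mol from the 64.9 kcal/mol at B3LYP-D3(BJ)/def2-SVP: within that allowance; with nothing added the two barriers lie 0.6 kcal/mol apart; this step is one of the 808 steps counted.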